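What sits at the reacting atoms, as drawn, in `c1cncc([C:10]([CH:9]=[C:1]=[O:7])=[O:3])c1.C1C[C:5](=[O:8])C1>>c1cncc([C:10]2=[CH:9][C:1](=[O:7])[O:8][C:5]3(CCC3)[O:3]2)c1`: a pyridine ring on C10, one hydrogen on C9, and two methylene groups of a four-membered ring flanking C5. The step drawn here, read from left to right, is a [4+2] cycloaddition of an alpha-oxoketene with a carbonyl compound to a 1,3-dioxin-4-one.

Start with the ketene, `[O:7]=[C:1]=[CH:9][C:10](=[O:3])c1cccnc1`. Its chain runs from the pyridine ring through C10, which carries O3 as a ketone oxygen, to C9, and on to C1, the ketene carbon, with O7 at the end. C9 is double-bonded to C1, and C1 is double-bonded to O7, so C1 carries no hydrogen. The pyridine nitrogen is not among the labelled atoms; the ring attaches to C10 through a carbon with one ring carbon between it and the nitrogen. The other molecule, `[O:8]=[C:5]1CCC1`, is cyclobutanone: C5 is the carbonyl carbon, O8 its oxygen, and three methylene groups complete the four-membered ring.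

Four atoms of the ketene take part, O3, C10, C9 and C1, and two of cyclobutanone, C5 and O8. Two bonds form: O3-C5 and C1-O8. The ketone oxygen O3 bonds to the carbonyl carbon of cyclobutanone, and the ketene carbon C1 bonds to its oxygen O8. In the same step O3-C10 drops to a single bond, C10-C9 rises to a double bond, C9-C1 drops to a single bond, and C5-O8 drops to a single bond.

The product `[O:7]=[C:1]1[CH:9]=[C:10](c2cccnc2)[O:3][C:5]2(CCC2)[O:8]1` holds a new six-membered ring of O3, C10, C9, C1, O8 and C5. In it C1 bears O7 as a carbonyl oxygen, C10 keeps the pyridine ring, and C5 bears two ring oxygens and is shared with the intact four-membered ring.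

Barriers from the complex of the two partners, in electronic energy, in the gas phase, on geometries optimised at B3LYP-D3(BJ)/def2-SVP. The two molecules first bind to a complex that lies 6.8 kcal/mol below them at M06-2X/def2-TZVP; from the separated molecules the saddle point stands at 3.7 kcal/mol: the barriers here count from the complex, where the climb starts. At M06-2X/def2-TZVP this step's barrier is 10.5 kcal/mol, at ωB97M-V/def2-TZVP 9.6 kcal/mol: a move by -0.9 kcal/mol. Its class, 248 steps computed alike, has a median of -1.1 kcal/mol for that change, with eight of ten from -1.5 kcal/mol to -0.7 kcal/mol: this step lies inside that span. A next step of this class computed alike: its barrier at M06-2X/def2-TZVP plus the class's median, give or take 0.4 kcal/mol, is what to expect at ωB97M-V/def2-TZVP: it held in eight of ten or more of these steps. For this step too the sum came within the allowance: 9.4 kcal/mol, 0.2 kcal/mol from its barrier at ωB97M-V/def2-TZVP; taken as it is, the barrier at M06-2X/def2-TZVP misses that at ωB97M-V/def2-TZVP by 0.9 kcal/mol; this step is itself among the 248 steps counted.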